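`C[Se@@:7]([CH2:3][C:8](c1ccc(F)cc1)=[CH2:2])=[O:5]>>C[Se:7][O:5][CH2:2][C:8](c1ccc(F)cc1)=[CH2:3]`

`CC(C)(C)O[C:8](=[CH2:2])[CH2:3][Se@@:7](C)=[O:5]>>CC(C)(C)O[C:8]([CH2:2][O:5][Se:7]C)=[CH2:3]`

Taken from left to right as drawn, each of the two reactions is a [2,3]-sigmatropic rearrangement of an allylic sulfoxide or selenoxide (the Mislow-Evans type).

Both members carry the same five labelled atoms, C2, C8, C3, Se7 and O5, and the same methyl group on Se7. On the left-hand side of each, Se7 is a selenoxide centre: it is double-bonded to O5 and single-bonded to C3, and C3 is attached to C8, which is double-bonded to the terminal methylene carbon C2. On the right-hand side of each, O5 links Se7 to C2, C2 is attached to C8, and C8 is double-bonded to the methylene carbon C3. For both members C2-O5 is the new bond and C3-Se7 is lost. C8-C3 rises to a double bond, C2-C8 drops to a single bond, and Se7-O5 drops to a single bond. The one changed group is the substituent on C8: in the 4-fluorophenyl member it is a 4-fluorophenyl ring, attached through a ring carbon, and in the tert-butoxy member a tert-butoxy group, attached through its oxygen. On each side the group sits on C8, an atom whose bonds to C2 and C3 change order, and next to C2 and C3, the carbon ends of the bonds that form and break; Se7 and O5 lie further off.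

Neither the kind of energy nor the level changes: each number is an electronic reaction energy at B3LYP-D3(BJ)/def2-SVP; a reaction energy is, for both members, the difference between the reactant and the product, each at its lowest located minimum, left-hand side subtracted from right-hand side; lower means further towards the negative; at 1.0 kcal/mol or less apart, two reaction energies are too close to call; the four numbers rest on the structures optimised in the gas phase. The reaction energies in the gas phase are -18.9 kcal/mol (the 4-fluorophenyl member) and -16.8 kcal/mol (the tert-butoxy member); the two differ by 2.1 kcal/mol, with the 4-fluorophenyl member the lower. For the reaction energy in a conductor-like polarizable continuum model of acetonitrile the calculation returns -14.0 kcal/mol for the 4-fluorophenyl member and -12.1 kcal/mol for the tert-butoxy member; the 4-fluorophenyl member's reaction energy is the lower of the two, by 1.9 kcal/mol. On paper, the tert-butoxy member's reaction forwards and the 4-fluorophenyl member's backwards add up to an exchange, whose energy is the tert-butoxy member's reaction energy less the 4-fluorophenyl member's. The shifts from the gas phase to the conductor-like model of acetonitrile are +4.9 kcal/mol (the 4-fluorophenyl member) and +4.7 kcal/mol (the tert-butoxy member): the difference goes from +2.1 kcal/mol to +1.9 kcal/mol, a change of 0.2 kcal/mol. Within the class (66 counted pairs from 59 reactions), the median shift of a reaction energy is 4.7 kcal/mol in size, the median change of a difference 0.5 kcal/mol; eight in ten differences change by 1.0 kcal/mol or less; for the 39 pairs that can be ranked in the gas phase, the ranking in the conductor-like model of acetonitrile is the same in 26, reversed in none and too close to call in 13; this pair was itself counted for the class. If a pair is a new one of this class, take the difference in the conductor-like model of acetonitrile to be its value in the gas phase: within 1.0 kcal/mol of that value eight times out of ten; of the 39 ranked pairs the ranking survives in 26; for a single reaction energy the median shift is 4.7 kcal/mol: at least twice a difference's 0.5 kcal/mol; the counts compare one setting with the other and give no verdict on the continuum model. The rule, applied to this pair, misses by 0.2 kcal/mol, within the 1.0 kcal/mol allowed; the ranking is the same both times: the 4-fluorophenyl member lies lower in the gas phase and in the conductor-like model of acetonitrile.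

How often such an estimate holds was counted on some computed cases of the class; for further cases it may hold less often.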